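The hydrogen member: `C/[N:1]=[CH:9]/[O:7][CH:8]=O>>C[N:1]([CH:9]=[O:7])[CH:8]=O`

The 3-chlorophenyl member: `C/[N:1]=[CH:9]/[O:7][C:8](=O)c1cccc(Cl)c1>>C[N:1]([CH:9]=[O:7])[C:8](=O)c1cccc(Cl)c1`

As drawn, from left to right, either reaction is a Mumm rearrangement.

Same in both: a methyl group sits on N1, N1 is double-bonded to C9, C9 carries one hydrogen and O7, and O7 links on to the carbonyl carbon C8. Each reactant is an imine whose carbon C9 bears an acyloxy group through O7. The bond changes are common to the two reactions: N1-C8 forms and O7-C8 breaks, C9-O7 rises to a double bond and C9-N1 drops to a single bond. The one changed group sits on C8, directly on a reacting atom. In the hydrogen member that group is a hydrogen atom, making the acyl unit a formyl group. In the 3-chlorophenyl member it is a benzene ring bonded to C8 through one ring carbon, with the chlorine meta to that carbon and further off from the reacting atoms. In both products N1 carries three carbons: the methyl carbon, C9 and C8. C9 is now a formyl carbon with O7 as its carbonyl oxygen. Both products are imides. In the hydrogen member's product, C8 also belongs to a formyl group; in the 3-chlorophenyl member's product, C8 is the carbonyl carbon of an aroyl group that keeps the chlorinated ring.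

Electronic energy and the gas phase apply to every barrier here; one set of geometries, from B3LYP-D3(BJ)/def2-SVP, serves both levels; no lower barrier is named where the two lie within 1.0 kcal/mol; the zero of both barriers is the reactant at its lowest located minimum.

The hydrogen member's barrier stands at 23.0 kcal/mol and the 3-chlorophenyl member's at 24.5 kcal/mol at B3LYP/def2-SVP; between the two lies a gap of 1.5 kcal/mol, the hydrogen member being the lower.

At B3LYP-D3(BJ)/def2-SVP the barrier is 22.8 kcal/mol for the hydrogen member and 22.7 kcal/mol for the 3-chlorophenyl member: 0.1 kcal/mol apart, and so too close to call.

The hydrogen member's barrier moves by -0.2 kcal/mol from B3LYP/def2-SVP to B3LYP-D3(BJ)/def2-SVP, the 3-chlorophenyl member's by -1.8 kcal/mol; the gap, the 3-chlorophenyl member's barrier less the hydrogen member's, goes from +1.5 kcal/mol to -0.1 kcal/mol: a move of 1.6 kcal/mol.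

Taking the counted pairs of the class together, 136 pairs of 109 reactions, the same change of level moves a barrier by 1.3 kcal/mol in the median and a pair's gap by 0.6 kcal/mol, sizes without sign; eight of ten gaps move by 1.4 kcal/mol or less; counted over the 92 pairs whose gap is called at B3LYP/def2-SVP: the same order at B3LYP-D3(BJ)/def2-SVP in 67, the other order in none, too close to call in 25; the count takes in this pair too.

Where a further pair of the class comes in, the gap at B3LYP/def2-SVP carries over to B3LYP-D3(BJ)/def2-SVP as it is, within 1.4 kcal/mol in eight cases of ten; a barrier by itself moves by 1.3 kcal/mol in the median, at least twice as far as a gap (0.6 kcal/mol); the 1.4 kcal/mol comes from the spread of the gaps' moves and says nothing of the error of either level.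

The gap of this pair moves by 1.6 kcal/mol, which lies beyond the 1.4 kcal/mol that covers eight cases of ten; and the order that is called at B3LYP/def2-SVP cannot be called at B3LYP-D3(BJ)/def2-SVP.

How often such an estimate holds was counted on some computed cases of the class; for further cases it may hold less often.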